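`COC(=O)[C:8](C#N)=[N+:2]=[N-:3].C[C:4](C)=[N:1]CC#N`

The question is how high the barrier of this step is, and what that figure stands for once the kind of energy, the level and the medium are varied.

In the diazo compound, C8 carries an ester group and a cyano group and is bonded to N2, with N3 at the end of the chain. In the imine, C4 carries two methyl groups, and N1 carries a methylene group that bears a second cyano group. The whole step is `COC(=O)[C:8](C#N)=[N+:2]=[N-:3].C[C:4](C)=[N:1]CC#N>>COC(=O)[C@@:8]1(C#N)[N:2]=[N:3][N:1](CC#N)[C:4]1(C)C`. The step drawn here, read from left to right, is a 1,3-dipolar cycloaddition of a diazo compound to an imine.

Two bonds must form, C8-C4 and N3-N1, so a ring of five atoms closes: C8, N2, N3, N1 and C4. C8-N2 drops to a single bond. C4-N1 drops to a single bond.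

How high is the saddle point between these structures? Which number belongs to it when the kind of energy changes? What do other levels give on the same geometries, and what does a continuum medium do?

Throughout, unless the sentence names something else, read every energy as electronic energy at ωB97M-V/def2-TZVP on geometries from B3LYP-D3(BJ)/def2-SVP in the gas phase and every barrier as measured from the separated molecules. On that footing the calculation gives a barrier that comes to 27.0 kcal/mol in electronic energy above the separated molecules at ωB97M-V/def2-TZVP//B3LYP-D3(BJ)/def2-SVP in the gas phase.

The ladder of energies starts from this bare value. Its next rung brings a barrier that comes to 28.5 kcal/mol in electronic energy with zero-point energy above the separated molecules at ωB97M-V/def2-TZVP//B3LYP-D3(BJ)/def2-SVP in the gas phase.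

The enthalpy of activation is the heat content of the saddle point minus that of the separated molecules, with zero-point and thermal energy included. The computed value is a barrier that comes to 27.6 kcal/mol in enthalpy above the separated molecules at ωB97M-V/def2-TZVP//B3LYP-D3(BJ)/def2-SVP in the gas phase.

Free energy comes next, with a barrier that comes to 43.0 kcal/mol in free energy (harmonic, 1 atm) above the separated molecules at ωB97M-V/def2-TZVP//B3LYP-D3(BJ)/def2-SVP in the gas phase as its first value. The low modes get their own treatment in a barrier that comes to 43.5 kcal/mol in free energy (low modes after Grimme, 1 atm) above the separated molecules at ωB97M-V/def2-TZVP//B3LYP-D3(BJ)/def2-SVP in the gas phase.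

A change of standard state brings a barrier that comes to 41.1 kcal/mol in free energy (harmonic, 1 M) above the separated molecules at ωB97M-V/def2-TZVP//B3LYP-D3(BJ)/def2-SVP in the gas phase, and beside it stands a barrier that comes to 41.7 kcal/mol in free energy (low modes after Grimme, 1 M) above the separated molecules at ωB97M-V/def2-TZVP//B3LYP-D3(BJ)/def2-SVP in the gas phase.

Now the geometries stay and the method changes. In the calculation, one set of structures, the saddle point and the minima on both sides as optimised at B3LYP-D3(BJ)/def2-SVP, gives a barrier in electronic energy above the separated molecules in the gas phase of 21.7 kcal/mol at B3LYP-D3(BJ)/def2-SVP, 20.0 kcal/mol at B3LYP-D3(BJ)/6-31G(d), 23.3 kcal/mol at M06-2X/6-31G(d), 29.3 kcal/mol at M06-2X/def2-TZVP and 27.0 kcal/mol at ωB97M-V/def2-TZVP.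

Continuum models of two solvents come at the end of the list. For the first solvent, at B3LYP-D3(BJ)/def2-SVP, in electronic energy, the SMD (solvation model based on density) continuum model of toluene in place of the gas phase raises the barrier, counted from the separated molecules, by 1.3 kcal/mol. For the second solvent, at B3LYP-D3(BJ)/def2-SVP, in electronic energy, the SMD (solvation model based on density) continuum model of acetonitrile in place of the gas phase raises the barrier, counted from the separated molecules, by 1.5 kcal/mol.

Where does the step lead? The step has a reaction energy that comes to -1.7 kcal/mol in electronic energy between the minima at the two ends of the path at B3LYP-D3(BJ)/def2-SVP in the gas phase. The calculation gives a reaction energy that comes to -6.6 kcal/mol in electronic energy between the minima at the two ends of the path at ωB97M-V/def2-TZVP//B3LYP-D3(BJ)/def2-SVP in the gas phase.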